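`O=[C:9]1[CH:5]=[C:6](c2ccncc2)[C@@H:4]1F>>O=[C:9]=[CH:5]/[C:6](c1ccncc1)=[CH:4]\F`

`CC(=O)[C:6]1=[CH:5][C:9](=O)[C@@H:4]1F>>CC(=O)/[C:6]([CH:5]=[C:9]=O)=[CH:4]/F`

The pair shown is made of two reactions of a single class: each time, from left to right as drawn, an electrocyclic ring opening of a cyclobutenone to a vinylketene.

The 4-pyridyl member and the acetyl member share the frame of their left-hand sides: a four-membered carbon ring that carries a ketone oxygen and a fluorine. Its atoms run C9, C5, C6, C4 and back to C9, with the oxygen on C9, the fluorine on C4 and the ring double bond between C5 and C6. The right-hand side of each reaction is an open chain, and the changes are the same in both members. C9-C4 breaks, and the ring is gone. C9-C5 rises to a double bond, which gives the ketene unit, oxygen to C9 to C5. C6-C4 rises to a double bond, and the fluorine now stands on a terminal alkene carbon. C5-C6 drops to a single bond. The one group that is changed stands on C6: a pyridine ring, joined through the carbon para to its nitrogen, in the 4-pyridyl member, and an acetyl group, joined through its carbonyl carbon, in the acetyl member. On each side of both reactions the group sits on an atom whose bonds change, next to C5 and C4, and C9 is further off.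

Reaction energies are ranked with their signs, the more negative being the lower, and not ranked at 1.0 kcal/mol or less apart; neither the kind of energy nor the level changes: each number is an electronic reaction energy at B3LYP-D3(BJ)/def2-SVP; in the solvent model no structure is relaxed again: reactants and products stand as optimised in the gas phase; for both members the reaction energy is taken between the reactant and the product, each at its lowest located minimum, right-hand side less left-hand side.

Taken in the gas phase, the reaction energy is -3.7 kcal/mol in the 4-pyridyl member's case and -12.0 kcal/mol in the acetyl member's; the difference comes to 8.3 kcal/mol, and the lower value belongs to the acetyl member.

For the reaction energy in a conductor-like polarizable continuum model of acetonitrile the calculation returns -1.1 kcal/mol for the 4-pyridyl member and -9.9 kcal/mol for the acetyl member; the two differ by 8.8 kcal/mol, with the acetyl member the lower.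

Subtracting the 4-pyridyl member's reaction energy from the acetyl member's gives the energy of a formal exchange: the acetyl member's reaction forwards, the 4-pyridyl member's backwards.

The step from the gas phase to the conductor-like model of acetonitrile changes the reaction energy of the 4-pyridyl member by +2.6 kcal/mol and that of the acetyl member by +2.1 kcal/mol; with its sign, the difference is -8.3 kcal/mol before and -8.8 kcal/mol after the change, 0.5 kcal/mol apart.

From 256 reactions of this class 275 pairs were formed and counted: this change of medium shifts a reaction energy by 1.8 kcal/mol and the difference within a pair by 0.5 kcal/mol, median sizes; in eight pairs out of ten the difference changes by at most 1.0 kcal/mol; of 198 pairs with a lower member in the gas phase, that member is still the lower in the conductor-like model of acetonitrile in 184, the other one in none, and the call is too close in 14; this pair is one of the pairs counted for the class.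

Looking ahead to the next pair of this class, take the difference as it stands in the gas phase and use that value in the conductor-like model of acetonitrile: eight pairs out of ten stay within 1.0 kcal/mol; the ranking is kept in 184 of 198 ranked pairs; one reaction energy alone shifts by 1.8 kcal/mol in the median, at least double the 0.5 kcal/mol of a difference; the accuracy of the continuum model is not what these counts test.

This pair's own difference changes by 0.5 kcal/mol between the two settings, within the rule's 1.0 kcal/mol; and the acetyl member keeps the lower reaction energy from the gas phase to the conductor-like model of acetonitrile.

How often such an estimate holds was counted on some computed cases of the class; for further cases it may hold less often.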